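`CC(=O)O[C:5]1=[C:3](C)[CH2:7][O:8][C:2](=O)[CH2:9]1>>CC(=O)O[C:5]([C:3](C)=[CH2:7])=[CH2:9].O=[C:2]=[O:8]`

`COc1ccccc1[C:5]1=[C:3](C)[CH2:7][O:8][C:2](=O)[CH2:9]1>>COc1ccccc1[C:5]([C:3](C)=[CH2:7])=[CH2:9].O=[C:2]=[O:8]`

The two reactions drawn here belong to one class: read from left to right, each is a retro-hetero-Diels-Alder loss of carbon dioxide from a 3,6-dihydro-2-pyranone to a diene.

What stays the same in the acetoxy member and the 2-methoxyphenyl member is the core: a six-membered ring, a cyclic ester with one carbon-carbon double bond and a methyl group on that double bond. Walk round the ring and you meet C5, double-bonded to C3, which carries the methyl group. Then come the methylene carbon C7, the ring oxygen O8, the carbonyl carbon C2 and the methylene carbon C9, which closes back onto C5.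

Two bonds break, C9-C2 and C7-O8, and the ring comes apart into two molecules. No link is made between atoms that were apart. C9-C5 rises to a double bond, C3-C7 rises to a double bond, O8-C2 rises to a double bond, and C5-C3 drops to a single bond.

The one thing changed is the group on C5. In the acetoxy member it is an acetoxy group, attached through oxygen. In the 2-methoxyphenyl member it is a benzene ring attached through carbon, with a methoxy group on the ring carbon next to the point of attachment. C5 keeps all its neighbours, and its two ring bonds change order as drawn. It stands next to C9, which loses its bond to C2.

C2 leaves with O8 and its carbonyl oxygen as carbon dioxide. The carbons C9, C5, C3 and C7 stay behind as the diene, still carrying the methyl group on C3 and the varied group on C5.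

The barriers are given in electronic energy, in the gas phase; no structure is optimised anew for either level: the geometries are those of B3LYP-D3(BJ)/def2-SVP; the two barriers have the same kind of zero: the reactant at its lowest located minimum; two barriers that lie 1.0 kcal/mol or less apart count as too close to call.

At B3LYP-D3(BJ)/def2-SVP, the acetoxy member has a barrier of 39.4 kcal/mol and the 2-methoxyphenyl member one of 37.8 kcal/mol; the gap is 1.6 kcal/mol, and the lower barrier is the 2-methoxyphenyl member's.

At B3LYP-D3(BJ)/def2-TZVP the barrier is 36.3 kcal/mol for the acetoxy member and 35.3 kcal/mol for the 2-methoxyphenyl member: 1.0 kcal/mol apart, and so too close to call.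

Set against B3LYP-D3(BJ)/def2-SVP, B3LYP-D3(BJ)/def2-TZVP moves the acetoxy member's barrier by -3.1 kcal/mol and the 2-methoxyphenyl member's by -2.5 kcal/mol; the gap, the 2-methoxyphenyl member's barrier less the acetoxy member's, goes from -1.6 kcal/mol to -1.0 kcal/mol: a move of 0.6 kcal/mol.

Across 387 counted pairs of 306 reactions in this class, a single barrier moves by a median of 3.0 kcal/mol, the gap of a pair by a median of 0.4 kcal/mol, signs left aside; eight of ten gaps stay within 0.8 kcal/mol; the order that is called at B3LYP-D3(BJ)/def2-SVP, in 267 pairs, stands at B3LYP-D3(BJ)/def2-TZVP in 244, is turned round in none and is too close to call in 23; this pair is among those counted.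

When a further pair of the class is taken up, the gap at B3LYP-D3(BJ)/def2-TZVP is estimated as the gap at B3LYP-D3(BJ)/def2-SVP, plus or minus 0.8 kcal/mol in eight cases of ten; against a gap's 0.4 kcal/mol, a barrier's own median move is 3.0 kcal/mol: twice as much or more; the 0.8 kcal/mol comes from the spread of the gaps' moves and says nothing of the error of either level.

This pair's own move of the gap, 0.6 kcal/mol, lies within the 0.8 kcal/mol that covers eight cases of ten; the order of the two is called at B3LYP-D3(BJ)/def2-SVP and too close to call at B3LYP-D3(BJ)/def2-TZVP.

How often such an estimate holds was counted on some computed cases of the class; for further cases it may hold less often.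

With the geometries unchanged, a better level, ωB97M-V/def2-TZVP, gives barriers of 44.5 kcal/mol for the acetoxy member and 44.4 kcal/mol for the 2-methoxyphenyl member.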